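Which bonds have to be made and broken in `CC1(c2c(F)c(F)c(F)c(F)c2F)C[C:6](=[O+:3][O-:8])C1>>CC1(c2c(F)c(F)c(F)c(F)c2F)C[C:6]2(C1)[O:3][O:8]2`?

The step drawn here, read from left to right, is a closure of a carbonyl oxide to a dioxirane.

One bond has to be made: C6-O8 forms between the carbonyl carbon and the terminal oxygen. None has to be broken outright, while C6-O3 drops to a single bond.

The starting molecule is built on a four-membered ring of carbon atoms. C6 is one of the ring atoms and carries no hydrogen: it is bonded to two methylene carbons of the ring, and its third partner is O3, joined to it by the double bond. O3 bears the formal positive charge and is bonded to O8. O8 is bonded to nothing else and bears the formal negative charge. The ring carbon opposite C6 bears a methyl group and a pentafluorophenyl group, which is a benzene ring with fluorine on all five free positions.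

What is new in the product is a three-membered ring of C6, O3 and O8, the dioxirane, which shares C6 with the four-membered ring as a spiro centre. C6 now bears two oxygen atoms and two methylene carbons, and both formal charges are gone.

In this class one molecule passes through the saddle point; level, geometries and harmonic frequencies: B3LYP-D3(BJ)/def2-SVP, gas phase; both barriers count from the reactant at its lowest located minimum.

No vibration is ever at rest; what all of them keep at absolute zero is the zero-point energy, and its change enters the barrier.

This step shows 19.2 kcal/mol as electronic barrier and 18.3 kcal/mol with zero-point energy, hence a correction of -0.9 kcal/mol.

Four in five corrections among 32 counted steps of this class fall between -1.4 kcal/mol and -0.7 kcal/mol; the median is -0.9 kcal/mol; the step told here lies inside that range.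

Taking 0.9 kcal/mol off the electronic barrier of each of these steps gave the one with zero-point energy to within 0.5 kcal/mol in at least four cases in five: the margin to keep.

Checked on this step itself: 18.3 kcal/mol from the rule, 18.3 kcal/mol from the calculation, a distance of 0.0 kcal/mol, inside the margin.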